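Shown `c1(C(=O)[C@H](c2cc(OC)[c:5]([cH:9][cH:6]2)OC)C)ccc(cc1)N1CCCC1.[CH3:1]>>N1(c2ccc(C([C@H](C3[CH:6][C@@H:9]([CH3:1])[C:5](OC)=C(OC)C=3)C)=O)cc2)CCCC1`, the forecaster thought first of the cost to the ring. The change drawn is an attack of a small carbon radical on a carbon of a six-membered aromatic ring. In the substrate C9 carries one hydrogen and sits between C6 and C5, and C5 bears a methoxy group. C9-C1 forms as the new bond, while C9-C6 and C5-C9 each drop to a single bond in the product.

The forecaster reasoned that the new carbon-carbon bond would make the step exothermic. It expected the lost ring stabilization to offset much of that gain. The transition state should therefore be early, with a long forming bond and only slight pyramidalization at C9. The forecaster judged that the lone hydrogen on C9 would leave the radical's approach open. It reasoned that the methoxy group on C5 should give the spin of the adduct some stabilization. The forecaster pictured the alkyl substituent and the second methoxy group at nodes of that spin system, so that neither would contribute much. It expected the electron-rich ring to offer the near-neutral radical no polar acceleration. The forecaster argued that these effects would roughly cancel and that the barrier would lie close to that for methyl addition to benzene. It expected a small dispersion attraction from the remote aryl ketone to trim the barrier a little. The forecaster concluded that a length typical of methyl addition to an aromatic carbon should apply to the forming bond.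

For the energies, the zero is the separated molecules, in gas-phase electronic energy. A neural network potential named OrbMol v2 gave both energies and geometries. The computation gives a reaction energy of -14.3 kcal/mol between the separate, relaxed molecules of the two sides. This step carries a barrier that comes to 8.6 kcal/mol. The blind forecast of 8.0 kcal/mol for the barrier turned out 0.6 kcal/mol too low. The path was followed from a single initial conformer.

The ring bonds at C9 show a C9-C6 length of 1.39 Å in the path's first minimum and C5-C9 at 1.38 Å at the path's reactant end. The same pair shows C9-C6 at 1.42 Å at the transition state and C5-C9 at 1.41 Å at the transition state. In the computed geometries the pair then shows C9-C6 at 1.50 Å at the path's end and C5-C9 at 1.50 Å in the path's last minimum. The new bond has C9-C1 at 1.55 Å in the path's last minimum. The remaining distance is C9-C1 at 2.14 Å at the transition state. The forecast of 2.27 Å for C9-C1 ended up 0.13 Å too long. The potential was fitted to ωB97M-V/def2-TZVPD. A shift fitted to DFT on similar steps raised the energy of the separated reactants by four tenths of a kcal/mol.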